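Question: how high is the barrier of the cycloaddition `CO[C:3]1=[CH:8][CH:7]=[CH:6]C1.FC(F)(F)[CH:9]=[O:2]>>CO[C@@:3]12C[C@@H:6]([CH:7]=[CH:8]1)[O:2][C@@H:9]2C(F)(F)F`, and by how much does the answer differ among the levels applied to it?

At the saddle point the reacting atoms C3, C8, C7, C6, O2 and C9 form a ring of six, and the arrangement is exo. Four of these atoms belong to the diene `CO[C:3]1=[CH:8][CH:7]=[CH:6]C1`, whose C3 carries the methoxy group. The other two are the carbonyl carbon and oxygen of the aldehyde `FC(F)(F)[CH:9]=[O:2]`, whose C9 carries the trifluoromethyl group. Reading the product `CO[C@@:3]12C[C@@H:6]([CH:7]=[CH:8]1)[O:2][C@@H:9]2C(F)(F)F` against the two reactants gives the list of changes. C3-C9 forms and C6-O2 forms, so two new bonds join the partners. C3-C8 drops to a single bond, and C7-C6 drops to a single bond. C8-C7 rises to a double bond. C9-O2 drops to a single bond. The product is a bicycle in which O2 and C9 bridge the two ends of the former diene.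

The structures say which bonds change; they give no height for the barrier. What does the climb cost at the level at which the geometries were optimised? What do the other levels give as single points on those geometries? How much energy does the step release at each level? For all that follows, the level is B3LYP-D3(BJ)/def2-SVP in the gas phase and the energies are given in electronic energy, unless something else is named; a barrier is counted from the separated molecules.

As for the barriers, on the geometries optimised at B3LYP-D3(BJ)/def2-SVP, the saddle point's and those of the minima on both sides, the barrier in electronic energy above the separated molecules in the gas phase comes to 10.9 kcal/mol at B3LYP-D3(BJ)/def2-SVP, 17.9 kcal/mol at B3LYP/6-31G(d), 16.8 kcal/mol at M06-2X/def2-TZVP and 13.2 kcal/mol at PBE0-D3(BJ)/def2-TZVP.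

The reaction energies come next, in the same order of levels. The geometry's own level yields a reaction energy in electronic energy between the separate, relaxed molecules of the two sides at B3LYP-D3(BJ)/def2-SVP in the gas phase that comes to -13.4 kcal/mol. The first of the single points has a reaction energy in electronic energy between the separate, relaxed molecules of the two sides at B3LYP/6-31G(d)//B3LYP-D3(BJ)/def2-SVP in the gas phase that comes to -7.1 kcal/mol. Next stands a reaction energy in electronic energy between the separate, relaxed molecules of the two sides at M06-2X/def2-TZVP//B3LYP-D3(BJ)/def2-SVP in the gas phase that comes to -14.3 kcal/mol. The remaining single point returns a reaction energy in electronic energy between the separate, relaxed molecules of the two sides at PBE0-D3(BJ)/def2-TZVP//B3LYP-D3(BJ)/def2-SVP in the gas phase that comes to -15.5 kcal/mol.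

Now the shifts of the barrier against the geometry's own level, again level by level. Set against B3LYP-D3(BJ)/def2-SVP, B3LYP/6-31G(d)//B3LYP-D3(BJ)/def2-SVP raises the barrier, counted from the separated molecules, by 7.0 kcal/mol, both in electronic energy in the gas phase. Set against B3LYP-D3(BJ)/def2-SVP, M06-2X/def2-TZVP//B3LYP-D3(BJ)/def2-SVP raises the barrier, counted from the separated molecules, by 5.9 kcal/mol, both in electronic energy in the gas phase. Set against B3LYP-D3(BJ)/def2-SVP, PBE0-D3(BJ)/def2-TZVP//B3LYP-D3(BJ)/def2-SVP raises the barrier, counted from the separated molecules, by 2.3 kcal/mol, both in electronic energy in the gas phase.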